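`CCO[C@@]1(C)C[C@:3]2(C)[N:1]=[N:7][C@H:6]1[N:5]=[N:4]2`

A: Two bonds have to break, C3-N4 and N5-C6, in the step `CCO[C@@]1(C)C[C@:3]2(C)[N:1]=[N:7][C@H:6]1[N:5]=[N:4]2>>CCO[C@@]1(C)C[C:3](C)=[N:1][N:7]=[CH:6]1.[N:5]#[N:4]`.

B: Does any bond form between atoms that start apart?

A: None does. Every other change is a change of order between atoms already joined. C3-N1 rises to a double bond, C6-N7 rises to a double bond, and N7-N1 drops to a single bond. N4-N5 is a double bond as drawn and a triple bond in `N#N`.

B: What does the reactant look like as drawn?

A: It is bicyclic. C3 and C6 are the bridgeheads, and three bridges of two atoms each join them. One bridge is N1 and N7, a second is N4 and N5, and the third is a methylene group and a carbon that bears an ethoxy group and a methyl group.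

B: Which bridgehead sits next to which carbon of that third bridge?

A: C3 is bonded to the methylene group and also bears a methyl group. C6 bears a hydrogen and is bonded to the carbon with the ethoxy group.

B: And what remains once N4 and N5 have left?

A: A six-membered ring remains, `CCO[C@]1(C)[CH:6]=[N:7][N:1]=[C:3](C)C1`, made of C3, N1, N7, C6, the ethoxy-bearing carbon and the methylene group. Its two carbon-nitrogen double bonds stand on either side of the nitrogen-nitrogen single bond. The ethoxy-bearing carbon and the methylene group keep all their bonds as drawn.

B: How high is the barrier for this step?

A: No structure was relaxed in a solvent: each number there rests on single points at the gas-phase geometries and is set against the gas phase; energies are electronic, at B3LYP-D3(BJ)/def2-SVP, the barrier counted from the minimum at the reactant end of the path; 0.5 kcal/mol or less counts as about the same. The calculation finds a barrier of 9.6 kcal/mol in the gas phase for this step. In the conductor-like model acetonitrile lowers the barrier by 0.1 kcal/mol and toluene leaves it unchanged to the tenth of a kcal/mol: both count as about the same as in the gas phase. In SMD acetonitrile raises the barrier by 0.2 kcal/mol and toluene raises it by 0.1 kcal/mol: both count as about the same as in the gas phase.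

B: C3 and C6 each lose one bond to nitrogen in this step.

A: For each solvent the two continuum models, the conductor-like one and SMD, give barriers within 0.5 kcal/mol of each other. The charges are IAO charges.

B: The labelled atoms are the bridgehead carbons C3 and C6 and the four ring nitrogens N1, N4, N5 and N7, where C3-N4 and N5-C6 break, C3-N1 and C6-N7 rise to double bonds, N7-N1 drops to a single bond and N4-N5 rises to a triple bond.

A: Signs aside, the labelled atoms bear about as much charge at the transition state as at the reactant end of the path. In every 100 steps computed alike whose labelled atoms bear about as much charge, signs aside, at the transition state, acetonitrile in the conductor-like model lowers the barrier in 55, raises it in 12 and leaves it about the same in 33: this step belongs to the 33 with about the same barrier; in SMD acetonitrile leaves this step's barrier about the same.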